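`O=[c:5]1[o:6][n:4][c:1]([CH2:7]CC2CCC2)[o:3]1>>O=[C:5]=[O:6].C1CC(C[CH2:7][N:4]=[C:1]=[O:3])C1`

`COC(=O)CC[CH2:7][c:1]1[n:4][o:6][c:5](=O)[o:3]1>>COC(=O)CC[CH2:7][N:4]=[C:1]=[O:3].O=[C:5]=[O:6]`

The pair shown is made of two reactions of a single class: from left to right as drawn, a loss of carbon dioxide from a dioxazolone to an isocyanate (the Lossen type) each time.

The two structures differ at one place: the cyclobutyl member carries a cyclobutyl group where the (methoxycarbonyl)methyl member carries a (methoxycarbonyl)methyl group. On the left-hand side of each reaction stands a single molecule, a five-membered dioxazolone ring with a side chain on one ring carbon. On the right-hand side stand two molecules, carbon dioxide and an isocyanate that bears this side chain. As drawn, the same bonds change in both members. The right-hand side has one bond that the left-hand side lacks: C7-N4 forms. Three bonds of the left-hand side are gone: C7-C1, N4-O6 and C5-O3. C1-O3 and O6-C5 each rise to a double bond. C5, O6 and the exocyclic oxygen make up the carbon dioxide, while C1, O3 and N4 make up the isocyanate unit, with C7 bonded to N4. The varied group stands neither on an atom whose bonds change nor next to one: on the left-hand side one methylene separates it from C7, which is bonded to C1, and on the right-hand side that methylene separates it from C7, which is bonded to N4.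

Reaction energies are ranked with their signs, the more negative being the lower, and not ranked at 1.0 kcal/mol or less apart; neither kind of energy has structures of its own: structures and harmonic frequencies are those of B3LYP-D3(BJ)/def2-SVP; either member's reaction energy is a difference between the separate, relaxed molecules of the two sides: right-hand side less left-hand side; neither the level nor the medium changes: each number is a reaction energy at B3LYP-D3(BJ)/def2-SVP in the gas phase; free energy is meant at 298.15 K, with each molecule as an ideal gas at 1 atm; two product molecules have more free motion than the one reactant had, and only the free energy counts that gain of entropy.

In electronic energy the reaction energy of the cyclobutyl member is -38.1 kcal/mol and that of the (methoxycarbonyl)methyl member -37.1 kcal/mol: too close to call, the difference being 1.0 kcal/mol.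

The reaction energies in free energy are -52.8 kcal/mol (the cyclobutyl member) and -51.5 kcal/mol (the (methoxycarbonyl)methyl member), so that the cyclobutyl member lies 1.3 kcal/mol lower.

On paper, the (methoxycarbonyl)methyl member's reaction forwards and the cyclobutyl member's backwards add up to an exchange, whose energy is the (methoxycarbonyl)methyl member's reaction energy less the cyclobutyl member's.

As the kind of energy changes, the cyclobutyl member's reaction energy shifts by -14.7 kcal/mol, the (methoxycarbonyl)methyl member's by -14.4 kcal/mol: the difference goes from +1.0 kcal/mol to +1.3 kcal/mol, a change of 0.3 kcal/mol.

In this class, where 269 pairs of 190 reactions are counted, the median shift of a reaction energy is 14.1 kcal/mol in size, the median change of a difference 0.3 kcal/mol; eight in ten differences change by 0.6 kcal/mol or less; of 104 pairs with a lower member in electronic energy, that member is still the lower in free energy in 93, the other one in none, and the call is too close in 11; this pair was itself counted.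

Given a further pair from this class, the difference in electronic energy is kept as the estimate in free energy, with 0.6 kcal/mol either way covering eight cases out of ten; of the 104 ranked pairs the ranking survives in 93; for a single reaction energy the median shift is 14.1 kcal/mol, two times the difference's 0.3 kcal/mol or more; whether the harmonic treatment is right in itself, these counts do not say.

The rule, applied to this pair, misses by 0.3 kcal/mol, within the 0.6 kcal/mol allowed; in electronic energy no lower member can be named, while in free energy the cyclobutyl member lies lower.

How often such an estimate holds was counted on some computed cases of the class; for further cases it may hold less often.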